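The forecaster thought first of a ring contraction. I follow that thought and set down the structures for myself. The reactant is `O=[c:2]1[nH][c:4](O)[cH:9][o:8]1`, a five-membered ring. The product is `O=[C:2]1N[C:4]1(O)[CH:9]=[O:8]`. C2 is the ring carbonyl carbon, bonded to nitrogen and to O8. C4 carries the hydroxyl group and is bonded to the same nitrogen and to C9. So the changes are clear to me. C2-O8 breaks. C2-C4 forms. C9 and O8 leave the ring and end as a formyl group on C4. The reacting atoms C2, C4, C9 and O8 make a ring of four atoms at the saddle point.

Now the reasoning from the structures alone. The forecaster reasoned that the reactant ring is stabilised by delocalisation over the carbonyl group, the nitrogen lone pair and the ring oxygen. It reasoned that the product gives this up for a small lactam ring with an aldehyde outside it. The forecaster argued that the hydroxyl oxygen could support positive character on C4, and that the nitrogen lone pair could support C2 as it lets go of O8. Even so, the barrier was expected to be costly, since the forecaster pictured a carbon-carbon bond being made while a carbon-oxygen bond is stretched in a tight arrangement. The forecaster concluded that a step so costly in energy should have a transition state that looks like the product. The new bond should then be advanced there, and the breaking bond should be stretched beyond a single bond.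

I move on to the calculation. I take the geometry before anything else. I start with the breaking bond. The optimised reactant has a C2-O8 distance of 1.37 Å at the reactant end of the path. At the saddle point I find a C2-O8 distance of 2.37 Å at the transition state. On this length, the forecast of 2.00 Å for C2-O8 is 0.37 Å shorter than the calculated value. Next, the bond that closes the small ring. The saddle point shows a C2-C4 distance of 2.13 Å, and the path arrives at a C2-C4 distance of 1.51 Å at the product end of the path. The blind forecast of 1.95 Å for C2-C4 at the transition state is 0.18 Å shorter than the calculated value.

Lengths are one measure. I want the energy next, and I need a convention for it: the level is B3LYP-D3(BJ)/def2-SVP in the gas phase and the energies are given in electronic energy, unless something else is named; a barrier is counted from the minimum at the reactant end of the path. The climb comes out as a 64.7 kcal/mol barrier in electronic energy above the minimum at the reactant end of the path at B3LYP-D3(BJ)/def2-SVP in the gas phase. For the height of the step, the blind forecast of 58.0 kcal/mol for the barrier in electronic energy above the minimum at the reactant end of the path at B3LYP-D3(BJ)/def2-SVP in the gas phase lies 6.7 kcal/mol under the calculated value.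

What remains is where the saddle point sits along the path. For that I look at bond orders, and I fix their meaning: the charges are IAO charges and the bond orders are of Wiberg's kind, in the IAO basis. I check each bond in turn. C2-O8 has covered 88% of the way to its product bond order at the transition state. C2-C4 has covered 19% of the way to its product bond order. I commit to the average as my measure: the two forming and breaking bonds have made 53% of their change in bond order on average. As to the place of the saddle point, the blind forecast that the transition state would be late does not hold: the saddle point is central.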